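How high is the barrier for this ring motion? Here is the molecule: `[CH2:1]1[N:8]([CH2:4][CH2:7][CH2:5][C@@H:6]1[NH:2]c1ccc2[nH]ncc2c1)[CH2:3]CC(C)C`. Both energies and geometries were computed with OrbMol v2, a neural network potential. The moving part is the saturated ring C4-C7-C5-C6-C1-N8, with N8 as its only heteroatom. C1 and C4 flank N8, and N8 also carries C3, the start of an isopentyl chain. C6 carries N2, a secondary amine nitrogen, and N2 links the ring to the benzene half of an indazole. C1 sits between the two substituted ring atoms, while C4, C7 and C5 are bare methylene groups.

The drawing leaves several things open. How do N2 and C3 stand on the ring at the start? Which shapes are the minima? Does N8 flatten at the top of the climb? How far does the ring pucker along the way?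

Start with the groups. N2 on C6 is axial and C3 on N8 is axial in the starting chair. The path starts from this chair, which need not be the lower one. The step is a piperidine ring passing out of its chair. The ring begins as a chair and ends as a twist-boat. At the transition state the total of the bond angles around N8 comes to 336°; it is about 340° in the chair and about 340° in the twist-boat. The total pucker of the ring is 0.54 Å in the chair, 0.53 Å at the saddle and 0.74 Å in the twist-boat. The potential aims to copy ωB97M-V/def2-TZVPD.

Now for the energies. Energies are gas-phase electronic energy, measured from the first minimum, unless noted. The climb to the transition state costs a 9.5 kcal/mol barrier in electronic energy. One starting conformer stands behind the barrier. With thermal terms added, the same climb comes to 9.8 kcal/mol as the free energy of activation at 298 K (low modes after Grimme). The second minimum sits 5.1 kcal/mol above the first in electronic energy. In free energy at 298 K the end lies at 4.9 kcal/mol against the start. The twist-boat faces a barrier of 4.4 kcal/mol in electronic energy for the way back. This is the first leg of a ring inversion; the way on to the other chair was not computed.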